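Question: how does `CC(C)=NN=C(N)N` close to the bicyclic `CC1(C)N2N1C2(N)N`, where on the path does the transition state lie, and in which order do the new bonds come?

Start with the drawn structures, labelled as `C[C:7](C)=[N:8][N:5]=[C:2](N)N>>C[C:7]1(C)[N:5]2[N:8]1[C:2]2(N)N`. The reactant is an open chain. C7 carries two methyl groups and is double-bonded to N8. N8 is single-bonded to N5, and N5 is double-bonded to C2, which carries two amino groups. The four reacting atoms therefore stand in a row: C7, N8, N5, C2, with the nitrogen-nitrogen bond in the middle and a fully substituted carbon at each end.

In the product the nitrogen-nitrogen bond is still there, and each carbon is now bonded to both nitrogens. Two bonds form: C2-N8 forms, and C7-N5 forms. C2-N5 drops to a single bond, and C7-N8 drops to a single bond. The product thus holds two three-membered rings that share the bond between the nitrogens; one ring contains the carbon with the methyl groups, the other the carbon with the amino groups. At the transition state the reacting atoms form a ring of four atoms.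

Three things are open. How high does the energy stand along the way? Where does the transition state come? Do the two new bonds close together or one after the other?

Two conventions are needed for what comes next. For the energies, the level is B3LYP-D3(BJ)/def2-SVP in the gas phase and the energies are given in electronic energy, unless something else is named; a barrier is counted from the minimum at the reactant end of the path. For the bonds, the bond orders are of Wiberg's kind, in the IAO basis.

Now walk along the path from the reactant end, watching the two distances between each carbon and the nitrogen to which it is yet to be bonded. The calculation shows that 24% into the stretch of the path in which the bonds change, the electronic energy at B3LYP-D3(BJ)/def2-SVP in the gas phase stands at 67.6 kcal/mol above the minimum at the reactant end of the path; C2-N8 is 1.96 Å long (bond order 0.17), C7-N5 is 2.22 Å long (0.14).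

The next thing to look at is the top of the profile, again with the same two contacts in view. There, 61% into that stretch the energy stands at 91.4 kcal/mol; C2-N8 is 1.56 Å long (bond order 0.73), C7-N5 is 2.09 Å long (0.42).

How high is the climb as a whole? The path's own profile has a barrier of 91.4 kcal/mol in electronic energy above the minimum at the reactant end of the path at B3LYP-D3(BJ)/def2-SVP in the gas phase. A single-point energy on the same geometries yields a barrier of 86.0 kcal/mol in electronic energy above the minimum at the reactant end of the path at ωB97M-V/def2-TZVP//B3LYP-D3(BJ)/def2-SVP in the gas phase.

What remains is the sequence of the two ring closures. As computed, along the path C7-N5 lags behind C2-N8.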